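In `CO[B:4](OC)[CH2:5][C:6]#[CH:7]`, boron B4 carries two methoxy groups and the methylene carbon C5, and C5 is attached to C6 of a terminal triple bond that ends in C7, which bears one hydrogen. In `FC(F)(F)[CH:8]=[O:1]`, the carbonyl carbon C8 carries a hydrogen and a trifluoromethyl group, and its double bond runs to the oxygen O1. The one molecule on the product side is `CO[B:4](OC)[O:1][C@H:8](C(F)(F)F)[CH:7]=[C:6]=[CH2:5]`, a borate ester with an allene chain. As drawn, from left to right, this step is a propargylboration of an aldehyde, in which the far end of the triple bond takes the carbonyl carbon over a ring of six. Two bonds are new on the product side: C7-C8 is the new carbon-carbon bond, and B4-O1 is the new boron-oxygen bond. One bond is gone: C5-B4 breaks, and B4 passes from C5 to O1. C6-C5 rises to a double bond. C7-C6, a triple bond in the reactant, is a double bond in the product, and C5, C6 and C7 make up the allene. O1-C8 drops to a single bond. In the product, B4 is bonded to three oxygens, O1 and those of the two methoxy groups. C8 bears a hydrogen, the trifluoromethyl group, O1 and C7, and it is drawn as a single configuration. C7 carries a hydrogen besides C8, and C5 is a methylene end. One set of geometries, optimised at B3LYP-D3(BJ)/def2-SVP, serves both levels; a reaction energy is the difference between the separate, relaxed molecules of the two sides; the energies are electronic, in the gas phase. For this step the calculation gives a reaction energy of -57.4 kcal/mol at B3LYP-D3(BJ)/def2-SVP and of -51.3 kcal/mol at B3LYP-D3(BJ)/def2-TZVP: a shift of +6.1 kcal/mol. Over 34 counted steps of this class, the median shift is +5.3 kcal/mol, with eight of ten between +4.8 kcal/mol and +6.3 kcal/mol; among those counted, this step lies inside that span. With a further step of this class in hand, add 5.3 kcal/mol to its reaction energy at B3LYP-D3(BJ)/def2-SVP to estimate the one at B3LYP-D3(BJ)/def2-TZVP, allowing 1.0 kcal/mol, that span's farthest reach from its median; such a margin covers the move from one level to the other and says nothing of the error left at the second. This step by the rule: -57.4 kcal/mol plus 5.3 kcal/mol comes to -52.1 kcal/mol; at B3LYP-D3(BJ)/def2-TZVP the calculation gives -51.3 kcal/mol; the difference, 0.8 kcal/mol, is inside the margin.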